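Notes to self, starting from the groups on the reacting atoms in `COC(=O)[N-:2]/[N+:3](C)=[N:7]/C.COC(=O)[CH:6]=[CH2:5]>>COC(=O)[N:2]1[N:3](C)[N:7](C)[CH2:5][C@@H:6]1C(=O)OC`. N2 carries the methoxycarbonyl group and the formal negative charge. N3 is the central nitrogen, with a methyl group and the formal positive charge. N7 carries the other methyl group. On the alkene, C6 bears the ester group and C5 is the bare methylene end.

The step drawn here, read from left to right, is a 1,3-dipolar cycloaddition of an azimine to an alkene.

N7-C5 forms and N2-C6 forms. N7-N3 drops to a single bond. C5-C6 drops to a single bond. The product `COC(=O)[C@H]1CN(C)N(C)N1C(=O)OC` is a five-membered ring of three nitrogens and two carbons.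

The forecaster reasoned that azimine dipoles are high in energy. It expected them to react readily with activated alkenes, and it expected a low barrier on the electronic surface. The forecaster judged that the step would trade one pi bond and a charge-separated dipole for two strong nitrogen-carbon sigma bonds. It expected a strongly downhill reaction from that trade. It also expected some tempering, on the mistaken premise that the conjugation between the methoxycarbonyl group and N2 is lost; in the product N2 is a carbamate nitrogen, still conjugated with that group.

How high is the climb? Barriers are counted from the separated molecules; unless something else is named they are given in electronic energy, in the gas phase, at ωB97M-V/def2-TZVP//B3LYP-D3(BJ)/def2-SVP. The calculation finds a barrier of 6.7 kcal/mol in electronic energy above the separated molecules at ωB97M-V/def2-TZVP//B3LYP-D3(BJ)/def2-SVP in the gas phase. The blind forecast of 13.0 kcal/mol for the barrier in electronic energy above the separated molecules at ωB97M-V/def2-TZVP//B3LYP-D3(BJ)/def2-SVP in the gas phase was 6.3 kcal/mol too high.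

Now through the kinds of energy, starting from this bare electronic number. Zero-point energy is the vibrational energy that a molecule keeps even at absolute zero. Going from electronic energy to electronic energy with zero-point energy at B3LYP-D3(BJ)/def2-SVP in the gas phase raises the barrier, counted from the separated molecules, by 1.7 kcal/mol. On the same saddle point, that term yields a barrier of 8.4 kcal/mol in electronic energy with zero-point energy above the separated molecules at ωB97M-V/def2-TZVP//B3LYP-D3(BJ)/def2-SVP in the gas phase. Enthalpy comes next, with a barrier of 7.7 kcal/mol in enthalpy above the separated molecules at ωB97M-V/def2-TZVP//B3LYP-D3(BJ)/def2-SVP in the gas phase. Free energy is the next kind, and the saddle point stands at a barrier of 22.0 kcal/mol in free energy (harmonic, 1 atm) above the separated molecules at ωB97M-V/def2-TZVP//B3LYP-D3(BJ)/def2-SVP in the gas phase. Going from electronic energy to free energy (harmonic, 1 atm) at B3LYP-D3(BJ)/def2-SVP in the gas phase raises the barrier, counted from the separated molecules, by 15.3 kcal/mol. The treatment of the low modes is the next choice, and here the calculation has a barrier of 22.7 kcal/mol in free energy (low modes after Grimme, 1 atm) above the separated molecules at ωB97M-V/def2-TZVP//B3LYP-D3(BJ)/def2-SVP in the gas phase. The standard state is the last choice to make. Switching it in the harmonic treatment leaves a barrier of 20.1 kcal/mol in free energy (harmonic, 1 M) above the separated molecules at ωB97M-V/def2-TZVP//B3LYP-D3(BJ)/def2-SVP in the gas phase. The Grimme treatment then arrives at a barrier of 20.8 kcal/mol in free energy (low modes after Grimme, 1 M) above the separated molecules at ωB97M-V/def2-TZVP//B3LYP-D3(BJ)/def2-SVP in the gas phase.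

Where does the step lead? The path ends on a reaction energy of -26.0 kcal/mol in electronic energy between the minima at the two ends of the path at B3LYP-D3(BJ)/def2-SVP in the gas phase. The same minima give a reaction energy of -31.4 kcal/mol in electronic energy between the minima at the two ends of the path at ωB97M-V/def2-TZVP//B3LYP-D3(BJ)/def2-SVP in the gas phase. The separated molecules give a reaction energy of -48.6 kcal/mol in electronic energy between the separate, relaxed molecules of the two sides at ωB97M-V/def2-TZVP//B3LYP-D3(BJ)/def2-SVP in the gas phase. The blind forecast of -32.0 kcal/mol for the reaction energy in electronic energy between the separate, relaxed molecules of the two sides at ωB97M-V/def2-TZVP//B3LYP-D3(BJ)/def2-SVP in the gas phase was 16.6 kcal/mol too high.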